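Look at this step with me and tell me which bonds have to be made: `COc1ccc([C:3]#[N+:8][N-:4]C)cc1.CO[C:9]#[CH:2]>>COc1ccc(-[c:3]2[n:8][n:4](C)[cH:2][c:9]2OC)cc1`. Two new bonds form, C3-C9 and N4-C2. What has to give way? C3-N8 and C9-C2 are each drawn triple on the left and stand in the new ring on the right. Now read off who carries what. C3 bears the methoxyphenyl ring, N4 a methyl group, C9 a methoxy group and C2 a hydrogen. On the left, N8 has the formal plus charge and N4 the formal minus charge. On the right, C3, N8, N4, C2 and C9 make up a five-membered ring. As drawn, from left to right, this step is a 1,3-dipolar cycloaddition of a nitrile imine to an alkyne.

The saddle point and the minima on both sides were optimised at B3LYP-D3(BJ)/def2-SVP, and every other level you meet today is a single point on those geometries. That leaves you two open questions. How high is the barrier for this step? And how far does that number differ from one level of theory to the next? Before any energy, here is the convention. Unless something else is named, an energy here is an electronic energy at B3LYP-D3(BJ)/def2-SVP in the gas phase and a barrier is counted from the complex of the two partners.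

Let us take the differences to begin with. What if you keep the functional's name, drop the dispersion correction and change the basis set? Set against B3LYP-D3(BJ)/def2-SVP, B3LYP/6-31G(d)//B3LYP-D3(BJ)/def2-SVP raises the barrier, counted from the complex of the two partners, by 1.9 kcal/mol; both barriers are in electronic energy in the gas phase. And if you stay on the same basis set and change the functional? Set against B3LYP-D3(BJ)/def2-SVP, PBE0-D3(BJ)/def2-SVP//B3LYP-D3(BJ)/def2-SVP moves the barrier, counted from the complex of the two partners, by 0.3 kcal/mol: the two values count as about the same; both barriers are in electronic energy in the gas phase. What about another functional and another basis set at once? Set against B3LYP-D3(BJ)/def2-SVP, M06-2X/6-311+G(d,p)//B3LYP-D3(BJ)/def2-SVP raises the barrier, counted from the complex of the two partners, by 1.4 kcal/mol; both barriers are in electronic energy in the gas phase.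

Now for the barriers themselves, in the same order. Your reference for the step is a 9.8 kcal/mol barrier at B3LYP-D3(BJ)/def2-SVP in the gas phase, in electronic energy, above the complex of the two partners. The change of basis set, with the dispersion correction dropped, brings you to an 11.7 kcal/mol barrier at B3LYP/6-31G(d)//B3LYP-D3(BJ)/def2-SVP in the gas phase, in electronic energy, above the complex of the two partners. The change of functional brings you to a 9.5 kcal/mol barrier at PBE0-D3(BJ)/def2-SVP//B3LYP-D3(BJ)/def2-SVP in the gas phase, in electronic energy, above the complex of the two partners. The change of both brings you to an 11.2 kcal/mol barrier at M06-2X/6-311+G(d,p)//B3LYP-D3(BJ)/def2-SVP in the gas phase, in electronic energy, above the complex of the two partners.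

And what about the two ends of the path, the complex on one side and the ring on the other? Again you begin with the reference, which is a -109.0 kcal/mol reaction energy at B3LYP-D3(BJ)/def2-SVP in the gas phase, in electronic energy, between the minima at the two ends of the path. Next in line stands a -105.0 kcal/mol reaction energy at B3LYP/6-31G(d)//B3LYP-D3(BJ)/def2-SVP in the gas phase, in electronic energy, between the minima at the two ends of the path. After that you find a -119.9 kcal/mol reaction energy at PBE0-D3(BJ)/def2-SVP//B3LYP-D3(BJ)/def2-SVP in the gas phase, in electronic energy, between the minima at the two ends of the path. The list closes with a -109.7 kcal/mol reaction energy at M06-2X/6-311+G(d,p)//B3LYP-D3(BJ)/def2-SVP in the gas phase, in electronic energy, between the minima at the two ends of the path.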